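`COC(OC)[C-:1]([CH:9]=[CH2:3])[N+:5]#[C:7]C`

Which bonds have to be made and broken, from C7 to C3 and along the chain between them, in `COC(OC)[C-:1]([CH:9]=[CH2:3])[N+:5]#[C:7]C>>COC(OC)[C:1]1=[CH:9][CH2:3][C:7](C)=[N:5]1`?

The step drawn here, read from left to right, is a 1,5-electrocyclisation of a C-vinyl nitrile ylide.

What stands on the reactant side? One open-chain molecule, whose heavy-atom backbone runs from the methylene carbon C3 through C9, C1 and N5 to C7. C9-C3 is drawn as a double bond and C7-N5 as a triple bond. C1 bears the formal negative charge and N5 the formal positive charge.

What stands on the product side? Again one molecule, now a neutral five-membered ring built from C1, C9, C3, C7 and N5. Neither formal charge remains, and no atom has been lost.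

Which bonds are new and which are gone? C7-C3 forms and closes the ring. No bond breaks outright: each change elsewhere is one of bond order as drawn. C9-C3 drops to a single bond. C1-C9 rises to a double bond. C7-N5, triple on the reactant side, is double on the product side.

What sits at the reacting atoms? At one end of the new bond, C7 carries a methyl group. At the other end, C3 bears hydrogens alone. C1 carries the dimethoxymethyl group.

Both reaction energies are differences between the reactant and the product, each at its lowest located minimum, product side less reactant side; the class is one in which one molecule becomes another; energies, geometries and harmonic frequencies alike come from B3LYP-D3(BJ)/def2-SVP, gas phase; each species counts as an ideal gas at 1 atm, 298.15 K. In electronic energy the reaction energy is -42.1 kcal/mol, in free energy -38.1 kcal/mol: this step's correction comes to +4.0 kcal/mol. Of this correction +0.8 kcal/mol is zero-point energy and thermal enthalpy and +3.2 kcal/mol the entropy term. Over 14,077 computed steps of every class in which one molecule becomes another (up to 26 non-hydrogen atoms), the correction has a median of 0.0 kcal/mol, and four in five lie between -1.7 kcal/mol and +2.8 kcal/mol; so a step of no known class is estimated by its electronic reaction energy unchanged, with 2.8 kcal/mol as the margin. Counting this class alone, 99 steps give a median correction of +3.4 kcal/mol, four in five between +2.6 kcal/mol and +4.0 kcal/mol; this step lies at the upper end of that range. For a further step of the class: add 3.4 kcal/mol to its electronic reaction energy to obtain the one in free energy; margin 0.8 kcal/mol, that range's farthest reach from its median; it is the correction's spread that the margin measures: how accurate the reaction energy is at this level is another matter. This step by the coarser rule: -42.1 kcal/mol unchanged, against -38.1 kcal/mol from the calculation, a gap of 4.0 kcal/mol, outside that rule's margin of 2.8 kcal/mol. The class's rule, worked likewise: -42.1 kcal/mol plus 3.4 kcal/mol gives -38.7 kcal/mol, 0.6 kcal/mol from the computed -38.1 kcal/mol, inside the class's margin of 0.8 kcal/mol; on this step the class's rule is the closer of the two. This step's electronic reaction energy is better taken from ωB97M-V/def2-TZVP, which on the same geometries gives -52.0 kcal/mol.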